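A: Read the groups off the drawing first: `[C:4](#[CH:9])c1cc(ccc1)-c1oc(CCCC(=O)O)nc1-c1cc(c(cc1)Cl)Cl.c1(ccc(C[N:5]=[N+:1]=[N-:3])cc1)F>>c1(-c2cc(ccc2)-[c:4]2[cH:9][n:5](Cc3ccc(cc3)F)[n:1][n:3]2)c(nc(o1)CCCC(=O)O)-c1cc(c(Cl)cc1)Cl`. In the substrate, C4 carries the aryl ring and C9 carries only hydrogen. In the fluorobenzyl azide, N5 carries the benzyl group, N1 is the central nitrogen and N3 is the terminal one.

B: Which bonds have to form?

A: Two bonds form: C9-N5 and C4-N3.

B: What kind of step is that?

A: The reaction is a cycloaddition of an azide to a terminal alkyne that gives the 1,4-triazole.

B: What would one expect for the two forming bonds at the saddle point?

A: The forecaster reasoned that the terminal carbon C9 could approach more closely. It judged N5 to be the more electron-rich end in the relevant interaction. It reasoned that the aryl group on C4 could accommodate developing charge or radical character, and that bonding at C4 would be the weaker. The forecaster expected C9-N5 to be the shorter forming bond and C4-N3 the longer.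

B: And what would set the height of the barrier?

A: The forecaster expected the cost to lie mostly in bending the linear azide and the alkyne out of their preferred shapes. It thought the new bonding would repay that cost only in part. It judged neither partner to be strongly activated. It expected no strong direct electronic effect from the remote groups.

B: What does the optimised saddle point look like?

A: The calculation finds C9-N5 of length 2.07 Å and C4-N3 at 2.19 Å in the transition state. The guess of 2.12 Å for C9-N5 is 0.05 Å longer than the calculated value. For the contact at the aryl-bearing carbon, the forecast of 2.20 Å for C4-N3 is 0.01 Å longer than the calculated value.

B: What do those two contacts become once the ring is closed?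

A: The ring bonds come to a C9-N5 distance of 1.35 Å at the path's end and a C4-N3 distance of 1.36 Å at the path's end.

B: Back at the transition state, how much bonding is there?

A: Charges and Wiberg bond orders are from GFN2-xTB. The forming bonds carry a C9-N5 bond order of 0.30 at the transition state and a C4-N3 bond order of 0.26.

B: And the bonds of the alkyne and the azide?

A: The alkyne carbons have a C9-C4 bond order of 2.51, and the azide chain shows an N5-N1 bond order of 1.44 and an N1-N3 bond order of 2.11.

B: Now the energies. How large is the barrier?

A: Counting starts at the separated molecules, with gas-phase electronic energy. The geometries and energies are those of OrbMol v2, which is a neural network potential. The potential approximates ωB97M-V/def2-TZVPD. A small network taught on similar steps at the potential's target DFT level corrected both geometries and energies. The step has a barrier that comes to 17.0 kcal/mol. The blind forecast of 21.0 kcal/mol for the barrier lies 4.0 kcal/mol over the calculated value. The barrier belongs to a single starting conformer.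

B: And the energy of the triazole product?

A: The step comes out with a -76.1 kcal/mol reaction energy between the separate, relaxed molecules of the two sides.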